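`CO[C:8]1=[C:9](C=O)[C@H:6]2CC[C@@H:5]1[C:4]2=[O:3]`

What does replacing the formyl group on C9 with a chloro group do to the loss of carbon monoxide from this bridged ketone?

Start with what the drawing tells you. The formyl member starts from `CO[C:8]1=[C:9](C=O)[C@H:6]2CC[C@@H:5]1[C:4]2=[O:3]` and the chloro member from `CO[C:8]1=[C:9](Cl)[C@@H:6]2CC[C@H:5]1[C:4]2=[O:3]`. In both, the carbonyl carbon C4 bridges C5 and C6 of a six-membered ring, and that ring also holds a double bond between C8 and C9. A methoxy group sits on C8, and the group that varies sits on C9. The two molecules differ in that group alone. Two bonds break, C6-C4 and C5-C4, and the bridge leaves as carbon monoxide. C6-C9 rises to a double bond, C8-C5 rises to a double bond, C4-O3 rises to a triple bond, and C9-C8 drops to a single bond. So the varied group stands on C9, itself a reacting atom, directly next to C6, one end of a breaking bond.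

From the structures alone, one would expect the answer to lie in how that group meets the growing diene. The forecaster reasoned that electron density from the breaking bonds would flow into the ring. It thought a formyl group should take up that density and gain conjugation as the diene formed. It expected a chloro group to change little along the path. The forecaster concluded that the formyl member would have the lower barrier, and it guessed a figure for the gap.

Energies are given in electronic energy at ωB97M-V/def2-TZVP//B3LYP-D3(BJ)/def2-SVP in the gas phase, unless something else is named, and a barrier is counted from the reactant at its lowest located minimum. The blind forecast that the formyl member would have the lower barrier holds: the barrier in electronic energy above the reactant at its lowest located minimum at ωB97M-V/def2-TZVP//B3LYP-D3(BJ)/def2-SVP in the gas phase for the chloro member, 38.0 kcal/mol, is higher than that for the formyl member, 36.8 kcal/mol. On the width of the gap, the blind forecast of 2.0 kcal/mol for the gap by which the formyl member would lie below the other, both barriers taken in electronic energy above the reactant at its lowest located minimum at ωB97M-V/def2-TZVP//B3LYP-D3(BJ)/def2-SVP in the gas phase, came out 0.8 kcal/mol too large, which counts as a hit. Computed from one member to the other, the barrier in electronic energy above the reactant at its lowest located minimum at ωB97M-V/def2-TZVP//B3LYP-D3(BJ)/def2-SVP in the gas phase of the chloro member lies 1.2 kcal/mol above that of the formyl member.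

Now look at each transition state, starting beside the change. C9 is bonded to C6, and the bond to ask about is C6-C4. C6-C4 at the transition state of the chloro member, 2.03 Å, is longer than that bond at the transition state of the formyl member, 1.94 Å. At the other bridgehead, C5 carries the bond C5-C4. C5-C4 at the transition state of the chloro member, 2.13 Å, is shorter than that bond at the transition state of the formyl member, 2.37 Å.

Turning to bond orders, by bond order is meant the Wiberg bond order in the IAO basis, at B3LYP-D3(BJ)/def2-SVP. C5-C4 is further along than C6-C4 at the transition state of the formyl member. Side by side, the mean share of their change in bond order that the two breaking bonds have made at the transition state of the formyl member, 60%, and that at the transition state of the chloro member, 55%, are about the same. How evenly do the two bonds change? The synchronicity at the transition state of the formyl member, 0.80, is smaller than that at the transition state of the chloro member, 0.95. And where does each transition state sit on the path? The transition state is central in both members.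

Where does each step end? In the calculation, the reaction energy in electronic energy between the separate, relaxed molecules of the two sides at ωB97M-V/def2-TZVP//B3LYP-D3(BJ)/def2-SVP in the gas phase for the chloro member, 5.8 kcal/mol, is lower than that for the formyl member, 7.5 kcal/mol. Beside these stands a second pair of barriers: the barrier in electronic energy above the reactant at its lowest located minimum at B3LYP-D3(BJ)/def2-SVP in the gas phase for the formyl member, 35.2 kcal/mol, and that for the chloro member, 35.5 kcal/mol, are about the same.

Does the C5-C4 distance at the transition state go along with the barrier in this pair?

In this pair the lower barrier in electronic energy above the reactant at its lowest located minimum at ωB97M-V/def2-TZVP//B3LYP-D3(BJ)/def2-SVP in the gas phase goes with the longer C5-C4 distance at the transition state.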